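On seeing the structures, the forecaster pictured a single four-center exchange in which the cyano group would be handed from nitrogen to oxygen. The drawn structures set the frame. The reactant `N#[C:9][NH:6][CH2:7][OH:5]` carries the cyano carbon C9 on N6, and N6 is bonded to the methylene carbon C7, which bears the hydroxyl oxygen O5. The products are `[NH:6]=[CH2:7]` and `N#[C:9][OH:5]`. Between these pictures O5-C9 forms, N6-C9 breaks and C7-O5 breaks, while C7-N6 rises to a double bond. The four reacting atoms O5, C7, N6 and C9 form a ring of four atoms at the saddle point.

The forecaster reasoned that the cyano carbon should accept the oxygen lone pair readily, and it reasoned that the two perpendicular pi systems of the cyano group would ease the geometric demands of a four-membered ring. The forecaster argued that two single bonds would have to be given up at once, and it thought that the new double bond and the new bond to oxygen would repay only part of that cost. The forecaster judged that the hydrogen atoms on nitrogen and on oxygen would be spectators and would offer no relay. From this balance it expected a high barrier. The forecaster assumed that the breaking bond from C7 to O5 and the forming bond from O5 to C9 would have changed to an equal extent at the saddle point, so it expected equal lengths for the two and a central transition state.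

The RGD1 data set gives the saddle point and the energies: electronic energies at B3LYP-D3/TZVP in the gas phase, each side as the set optimised it, each molecule on its own. Ours, on the set's geometries, are the bond orders (Wiberg, IAO basis) and the IAO charges, at B3LYP-D3(BJ)/def2-SVP. The set assigned the saddle point to this reaction with a trained classifier, and it reports no path followed from it at a DFT level.

The geometry of the four-membered ring comes next: the calculation gives O5-C9 at 1.91 Å and N6-C9 at 1.42 Å and C7-O5 at 2.21 Å at the transition state. The bond orders describe the same picture, with O5-C9 with a bond order of 0.38 and C7-O5 with a bond order of 0.32. The other two ring bonds appear as N6-C9 with a bond order of 0.95 and C7-N6 with a bond order of 1.59. On the two bonds that break: the bond order of N6-C9 at the transition state, 0.95, is larger than that of C7-O5, 0.32. Expressed as shares of the change between reactant and products, C7-O5 has made 67% of its change in bond order at the transition state, and O5-C9 has made 32% of its change in bond order. For the bond between nitrogen and the cyano carbon, N6-C9 has made 20% of its change in bond order. On the two bonds to oxygen: at the transition state, O5-C9 is less advanced than C7-O5. The forecaster's guess that the two would have changed to an equal extent does not hold. Averaged over the ring, the three forming and breaking bonds have made 40% of their change in bond order on average at the transition state. The charges show where the electrons sit in this picture: the calculation gives a charge of -0.69 e on O5 and a charge of 0.02 e on C7. The remaining two ring atoms carry a charge of 0.20 e on C9 and a charge of -0.17 e on N6.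

With the structure of the saddle point described, the energies can be placed. The calculation gives a 75.7 kcal/mol barrier above the reactant. For the balance between the two sides it gives a reaction energy that comes to 28.5 kcal/mol. The way back has a 47.3 kcal/mol reverse barrier above the separate products.

The verdicts can now be taken item by item. On the forming bond: the blind forecast of 1.90 Å for O5-C9 at the transition state is 0.01 Å shorter than the calculated value and counts as a hit. On the breaking bond to oxygen: the forecast of 1.90 Å for C7-O5 is 0.31 Å shorter than the calculated value. On the position of the saddle point: the blind forecast that the transition state would be central holds: the transition state is central. On the height: the blind forecast of 40.0 kcal/mol for the barrier lies 35.7 kcal/mol under the calculated value.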